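Which bonds have to change in `COC(=O)C[C:3](=[CH2:4])[C:1](C(=O)OC)=[N+:5]=[N-:6]>>COC(=O)C[C:3]1=[C:1](C(=O)OC)[N:5]=[N:6][CH2:4]1`, and how do I treat the barrier of this step?

The one bond to make is C4-N6, and every atom pair joined in the reactant stays joined. As drawn, from left to right, this step is a 1,5-electrocyclisation of a vinyldiazo compound to a 3H-pyrazole. In the reactant, C1 carries the diazo group, with the formal positive charge on N5 and the formal negative charge on N6, its terminal atom. C1 also bears a methyl ester group and is joined by a single bond to C3. C3 holds a double bond to C4, a methylene end, and carries a side chain of one methylene group ending in a second methyl ester group. C4-N6 closes a five-membered ring of C3, C1, N5, N6 and C4. C3-C1 rises to a double bond, and C4-C3 drops to a single bond. The carbon-nitrogen bond at C1, drawn double in the reactant, is drawn single in the product, and the product carries no formal charges. C4 is now a ring methylene group bonded to N6.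

Both barriers count from the reactant at its lowest located minimum, at B3LYP-D3(BJ)/def2-SVP in the gas phase, with geometries and harmonic frequencies of that level; in this class one molecule passes through the saddle point. The zero-point energy is the vibrational energy left at absolute zero; the saddle point's share less the starting point's is added to the electronic barrier. This step has an electronic barrier of 27.4 kcal/mol; with zero-point energy it stands at 26.4 kcal/mol: a correction of -1.0 kcal/mol. -1.0 kcal/mol is the median correction over 74 of the class's steps, and -1.2 kcal/mol to -0.8 kcal/mol holds four in five of them; the step told here lies inside that range. An estimate for a further step of the class: its electronic barrier with 1.0 kcal/mol taken off, give or take 0.2 kcal/mol; at least four counted steps in five bear that out. 27.4 kcal/mol less 1.0 kcal/mol leaves 26.4 kcal/mol; computed: 26.4 kcal/mol; the gap, 0.0 kcal/mol, lies inside the margin.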